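Which bonds have to be made and broken in `C[C:2](C(=[OH+])/[CH:4]=[CH:3]/c1ccccc1)=[CH2:6]>>C[C+:2]1C(O)=[CH:4][C@H:3](c2ccccc2)[CH2:6]1`, and is C6-C3 the one to make?

The step drawn here, read from left to right, is a Nazarov cyclisation.

C6-C3 is the one bond to make. The three bonds that give way are double bonds, and each keeps a single bond: C6-C2 drops to a single bond, C4-C3 drops to a single bond, and so does the carbon-oxygen bond.

Now walk along the reactant, `C[C:2](C(=[OH+])/[CH:4]=[CH:3]/c1ccccc1)=[CH2:6]`. It is a cation, with the positive charge drawn on an oxygen that carries one hydrogen. That oxygen is joined by a double bond to an unlabelled carbon in the middle of a chain of five carbons, and this central carbon has an alkene on each side. On one side stands C2, which holds a methyl group and is joined by its double bond to the terminal methylene C6. On the other side stands C4, a carbon with one hydrogen, joined by its double bond to C3, which holds one hydrogen and a phenyl group. This second alkene is drawn trans. C6 and C3 are the two ends of the chain.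

The new bond closes a five-membered carbon ring, `C[C+:2]1[CH2:6][C@@H:3](c2ccccc2)[CH:4]=C1O`, built from C2, C3, C4, C6 and the central carbon. The positive charge now stands on C2, which keeps its methyl group. C3 is a stereocentre, and C4 has a double bond to the central carbon, which bears a neutral hydroxyl group.

Electronic energies in the gas phase, barriers from the reactant at its lowest located minimum; both levels on geometries from B3LYP-D3(BJ)/def2-SVP.

At B3LYP/def2-SVP this step's barrier is 23.3 kcal/mol, at B3LYP-D3(BJ)/def2-SVP 21.8 kcal/mol: a move by -1.5 kcal/mol.

Over 73 steps of the class, computed alike, that change has a median of -1.5 kcal/mol; its middle eight tenths run from -2.3 kcal/mol to -0.6 kcal/mol: this step lies inside that span.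

The barrier at B3LYP/def2-SVP with the class's median added came within 0.9 kcal/mol of the barrier at B3LYP-D3(BJ)/def2-SVP in eight of ten or more of these steps: allow for as much on a next step of the class.

For this step the sum is 21.8 kcal/mol and the barrier at B3LYP-D3(BJ)/def2-SVP 21.8 kcal/mol: 0.0 kcal/mol apart, within the allowance; with nothing added the two barriers lie 1.5 kcal/mol apart; this step is itself among the 73 steps counted.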